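At the top of the barrier in this reaction, which bonds have actually moved, and which are still waiting?

Here is the step as drawn: `CO[c:4]1nc[cH:9][n:2][n:6]1.Fc1cccc(C[C:3]#[CH:8])c1>>CO[c:4]1nc[cH:9][cH:8][c:3]1Cc1cccc(F)c1.[N:2]#[N:6]`. As drawn, from left to right, this step is a Diels-Alder reaction of a triazine or pyridazine with an alkyne in which dinitrogen leaves in the same kinetic step. From the saddle point the path followed at this level leads down to the aromatic ring and dinitrogen and passes the bicyclic adduct's geometry without stopping at a minimum. Partner A is `CO[c:4]1nc[cH:9][n:2][n:6]1`, which bears N2, C4, N6 and C9, and partner B is `[CH:8]#[C:3]Cc1cccc(F)c1`, which bears C3 and C8.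

Start with the drawing. Partner A is a six-membered ring with three nitrogen atoms, and a methoxy group sits on C4. Across the ring from C4 stands C9, which carries hydrogen. N2 and N6 are neighbours and link C9 to C4 along one side of the ring. Partner B is a terminal alkyne: C8 carries hydrogen, and C3 carries a methylene group that leads to a fluorinated benzene ring.

To reach the product, two new bonds have to form, C4-C3 and C9-C8, and two have to break, C4-N6 and N2-C9. N2 and N6 then leave as dinitrogen, and C3 and C8 take their place in a new six-membered ring. The methoxy group and the methylene group end up on neighbouring carbons.

Three questions come straight from this. One new bond joins two carbons that bear substituents, and the other joins two carbons that bear hydrogen: do they grow evenly? Have C4-N6 and N2-C9 begun to give way at the saddle point? And which partner supplies the electrons?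

By bond order is meant the Wiberg bond order in the IAO basis, by charge the IAO charge, at B3LYP-D3(BJ)/def2-SVP. The saddle point carries a single imaginary frequency of 540i cm-1. The optimised structure there has lengths of 2.32 Å for C4-C3 and 1.99 Å for C9-C8 and 1.39 Å for C4-N6 and 1.40 Å for N2-C9 at the transition state. Among the new bonds, the bond order of C9-C8 at the transition state, 0.44, is larger than that of C4-C3, 0.26. Among the ring bonds that must go, the bond order of C4-N6 at the transition state, 1.18, and that of N2-C9, 1.20, are about the same. Measured against the whole change, on average the four forming and breaking bonds stand at 20% of their change in bond order at the transition state, and the saddle point is early. The structure has a synchronicity of 0.81 at the transition state. In the motion across the saddle, of the stretching of the four forming and breaking bonds in the imaginary mode, C9-C8 makes up 65%, and of the stretching of the four forming and breaking bonds in the imaginary mode, C4-C3 makes up 32%.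

As for the sequence, along the path C4-N6 lags behind C9-C8, and along the path N2-C9 and C4-N6 change together. The path runs in two stages through a single transition state, with no minimum between them.

That leaves the electrons. The gap from the HOMO of partner B to the LUMO of partner A at B3LYP-D3(BJ)/def2-SVP, 4.7 eV, is smaller than the gap from the HOMO of partner A to the LUMO of partner B at B3LYP-D3(BJ)/def2-SVP, 5.9 eV, and partner B has given up 0.04 e of charge at the transition state.

Now for the price of all this. Barriers are counted from the complex of the two partners; unless something else is named they are given in electronic energy, in the gas phase, at ωB97M-V/def2-TZVP//B3LYP-D3(BJ)/def2-SVP. The calculation gives a barrier of 31.4 kcal/mol in electronic energy above the complex of the two partners at ωB97M-V/def2-TZVP//B3LYP-D3(BJ)/def2-SVP in the gas phase. Where does the step end? The balance for the whole step is a reaction energy of -95.8 kcal/mol in electronic energy between the minima at the two ends of the path at ωB97M-V/def2-TZVP//B3LYP-D3(BJ)/def2-SVP in the gas phase.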